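In `CC(=O)[C:8]#[N+:3][O-:9].CC(=O)[C:5]#[CH:7]>>CC(=O)[c:8]1[n:3][o:9][c:5](C(C)=O)[cH:7]1` the bonds to be made are C8-C7 and O9-C5, and the two triple bonds C8-N3 and C7-C5 have to give up their triple character. The step drawn here, read from left to right, is a 1,3-dipolar cycloaddition of a nitrile oxide to an alkyne.

What does each reactant bring to this? The first molecule, `CC(=O)[C:8]#[N+:3][O-:9]`, is a nitrile oxide. Its reacting part is a chain of three atoms, C8, N3 and O9, with a formal positive charge on N3 and a formal negative charge on O9. C8 is joined to N3 by the triple bond, and N3 to O9 by a single bond. The second molecule, `[CH:7]#[C:5]C(C)=O`, is a terminal alkyne, in which the triple bond joins C5 to C7.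

Which groups stand at the reacting atoms? An acetyl group sits directly on C8, at one end of the chain. A second acetyl group sits directly on C5, and C7 carries one hydrogen. O9, at the other end of the chain, carries no group. No bond of either acetyl group is among the bonds that change.

Which end of the chain meets which end of the alkyne? The labels settle this. C8, with its acetyl group, forms its new bond to C7, the carbon with the hydrogen. O9 forms its new bond to C5, the carbon with the second acetyl group. Each acetyl-bearing carbon therefore stays bonded to its own acetyl group, and the two of them end up linked through C7.

What stands at the end? The product is `CC(=O)[c:8]1[cH:7][c:5](C(C)=O)[o:9][n:3]1`, a neutral molecule with a ring of five atoms. Going round that ring, the order is C8, N3, O9, C5, C7. N3 and O9 remain neighbours, and the formal charges of the chain are gone. C8-N3 and C7-C5 are now ring bonds, and C7 keeps its hydrogen between the two acetyl-bearing carbons.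

How are the atoms arranged on the way there? At the saddle point C8, N3, O9, C5 and C7 form a ring of five atoms.

A bond's progress is the share made of its change in Wiberg bond order from end to end of the path; the energies, electronic, in the gas phase, at B3LYP-D3(BJ)/def2-SVP, count from the complex of the two partners. This step's barrier is 10.3 kcal/mol and its reaction energy -79.9 kcal/mol. The saddle point has C8-C7 at 2.13 Å (bond order 0.27) and O9-C5 at 2.68 Å (bond order 0.12). The 118 steps of its class, computed alike, have a median of 18% for how far the two forming bonds have come at the saddle point, and eight of ten lie between 16% and 20%; here it is 16% on the mean: this step lies at the lower edge of that span, within a point of its end. Halved at the median of their reaction energies, -76.2 kcal/mol, these steps show a median of 17% at the saddle points of the more downhill half and of 19% in the other half: in this class the bonds have come less far at the saddle points of the more downhill steps; this step is of the more downhill half. Three classes computed alike, in the order of their median reaction energies, each with that median and with the median of how far the bonds have come at its saddle points: this step's own class, 118 steps: -76.2 kcal/mol, 18%; 657 steps of the kind a 1,3-dipolar cycloaddition of a diazo compound to an alkene: -23.3 kcal/mol, 34%; 34 steps of the kind a [2+2] cycloreversion of a beta-lactam to an alkene and an isocyanate: +13.8 kcal/mol, 66%. A next step of this step's class has 2 points to allow for around the class's median: eight of ten or more of its steps keep within that; less far the more downhill that next step is. At the more reliable ωB97M-V/def2-TZVP the median reaction energy for the 1,3-dipolar cycloaddition of a diazo compound to an alkene would be about -31 kcal/mol in place of -23.3 kcal/mol.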